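What is the barrier of the step below, and how does the number change with the kind of energy quoted?

The step as drawn is `O=[N+]([O-])c1ccc([N:1]=[N+:5]=[N-:2])cc1.CC(=O)[C:6]#[CH:8]>>CC(=O)[c:6]1[n:1](-c2ccc([N+](=O)[O-])cc2)[n:5][n:2][cH:8]1`. In the azide, N1 carries the benzene ring with a nitro group para to it, N5 stands in the middle of the nitrogen chain and N2 is its free end. In the alkyne, C6 carries the acetyl group and C8 carries a hydrogen. Two bonds form, N1-C6 and N2-C8. The product has a five-membered ring of three nitrogens and two carbons, and the acetyl group and the nitrophenyl group stand on neighbouring atoms of that ring. The step drawn here, read from left to right, is a 1,3-dipolar cycloaddition of an azide to an alkyne.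

The forecaster reasoned that the nitro group would pull electron density out of the azide and that the acetyl group would leave the alkyne electron-poor too. It reasoned that two electron-poor partners would not pair ideally in frontier-orbital terms. The forecaster expected the orientation drawn here to lie somewhat above the other one. It concluded that these effects should push the barrier up. For the reaction energy, the forecaster reasoned that two pi bonds would be traded for two new single bonds. It expected the azide to give up its high-energy cumulated character, and it concluded that the step should release energy.

Turning to the calculation, the level is ωB97M-V/def2-TZVP//B3LYP-D3(BJ)/def2-SVP in the gas phase, the energies are given in electronic energy and a barrier is counted from the separated molecules, unless something else is named. The calculation places the saddle point at a barrier of 17.4 kcal/mol at ωB97M-V/def2-TZVP//B3LYP-D3(BJ)/def2-SVP in the gas phase, in electronic energy, above the separated molecules. The blind forecast of 24.0 kcal/mol for the barrier in electronic energy above the separated molecules at ωB97M-V/def2-TZVP//B3LYP-D3(BJ)/def2-SVP in the gas phase proved 6.6 kcal/mol too high.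

Zero-point vibration comes in next, with a barrier of 18.1 kcal/mol at ωB97M-V/def2-TZVP//B3LYP-D3(BJ)/def2-SVP in the gas phase, in electronic energy with zero-point energy, above the separated molecules. The enthalpy of activation is the enthalpy of the saddle point minus that of the separated molecules, the heat needed to reach that point at constant pressure. This kind of energy shows a barrier of 17.8 kcal/mol at ωB97M-V/def2-TZVP//B3LYP-D3(BJ)/def2-SVP in the gas phase, in enthalpy, above the separated molecules. Free energy comes next, with a barrier of 30.2 kcal/mol at ωB97M-V/def2-TZVP//B3LYP-D3(BJ)/def2-SVP in the gas phase, in free energy (harmonic, 1 atm), above the separated molecules. The treatment of the low modes brings a barrier of 31.5 kcal/mol at ωB97M-V/def2-TZVP//B3LYP-D3(BJ)/def2-SVP in the gas phase, in free energy (low modes after Grimme, 1 atm), above the separated molecules. A change of standard state leads to a barrier of 28.3 kcal/mol at ωB97M-V/def2-TZVP//B3LYP-D3(BJ)/def2-SVP in the gas phase, in free energy (harmonic, 1 M), above the separated molecules. The same change with the Grimme treatment leads to a barrier of 29.6 kcal/mol at ωB97M-V/def2-TZVP//B3LYP-D3(BJ)/def2-SVP in the gas phase, in free energy (low modes after Grimme, 1 M), above the separated molecules.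

The path closes with a reaction energy of -67.4 kcal/mol at ωB97M-V/def2-TZVP//B3LYP-D3(BJ)/def2-SVP in the gas phase, in electronic energy, between the minima at the two ends of the path. The same path also carries a reaction energy of -65.6 kcal/mol at B3LYP-D3(BJ)/def2-SVP in the gas phase, in electronic energy, between the minima at the two ends of the path. The two sides have a reaction energy of -72.1 kcal/mol at ωB97M-V/def2-TZVP//B3LYP-D3(BJ)/def2-SVP in the gas phase, in electronic energy, between the separate, relaxed molecules of the two sides. The blind forecast of -55.0 kcal/mol for the reaction energy in electronic energy between the separate, relaxed molecules of the two sides at ωB97M-V/def2-TZVP//B3LYP-D3(BJ)/def2-SVP in the gas phase proved 17.1 kcal/mol too high.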